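`C1C[C@H:9]2[N:2]=[N:6][C@@H:4]1[CH:8]=[N:3]2>>C1C[CH:9]=[N:3][CH:8]=[CH:4]1.[N:6]#[N:2]`

`COC[C@@H]1C[C@H:4]2[CH:8]=[N:3][C@@H:9]1[N:2]=[N:6]2>>COC[C@@H]1C[CH:4]=[CH:8][N:3]=[CH:9]1.[N:6]#[N:2]`

As drawn, from left to right, either reaction is a retro-Diels-Alder loss of dinitrogen from the bridged adduct of an azine and an alkene or allene.

In the hydrogen member and the methoxymethyl member alike, the reactant has a bicyclic core: two bridgehead carbons joined by three bridges of two atoms each. The bridgeheads are C4 and C9. One bridge consists of N6 and N2, doubly bonded to each other, with N6 on C4 and N2 on C9. A second consists of C8 and N3, also doubly bonded, with C8 on C4 and N3 on C9. The third consists of two saturated carbons that carry no label. In both reactions, C4-N6 and N2-C9 break, and no new bond forms as drawn. Within the ring, C4-C8 rises to a double bond, C9-N3 rises to a double bond and N3-C8 drops to a single bond. N2-N6 rises to a triple bond, and N6 and N2 leave as dinitrogen. The other product is a dihydropyridine, with five carbons and one nitrogen in its ring. The one change lies on the saturated bridge, at the carbon bonded to C9. In the hydrogen member, this carbon bears hydrogen atoms alone; in the methoxymethyl member, it bears one methoxymethyl group. The group therefore stands next to C9, an atom that loses a bond, and it stays on that carbon in the product.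

The barriers are given in electronic energy, all of them at B3LYP-D3(BJ)/def2-SVP; a barrier means, for both members, the height above the reactant at its lowest located minimum; the geometries come from the gas phase for both media; which barrier is the lower is said only for gaps over 1.0 kcal/mol.

In the gas phase the barrier is 7.7 kcal/mol for the hydrogen member and 9.1 kcal/mol for the methoxymethyl member, a gap of 1.4 kcal/mol with the hydrogen member as the lower.

For the hydrogen member the barrier in a conductor-like polarizable continuum model of toluene is 8.8 kcal/mol, for the methoxymethyl member it is 9.9 kcal/mol: the hydrogen member has the lower barrier, by 1.1 kcal/mol.

Set against the gas phase, the conductor-like model of toluene moves the hydrogen member's barrier by +1.1 kcal/mol and the methoxymethyl member's by +0.8 kcal/mol; with its sign, as the methoxymethyl member's barrier less the hydrogen member's, the gap reads +1.4 kcal/mol and then +1.1 kcal/mol: a move of 0.3 kcal/mol.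

Across 416 counted pairs of 385 reactions in this class, by size, the median move is 1.0 kcal/mol for a barrier and 0.1 kcal/mol for a gap, and eight gaps of ten move by 0.2 kcal/mol or less; taken over the 71 pairs whose gap is called in the gas phase: the same order in the conductor-like model of toluene in 58, the other order in none, too close to call in 13; the class's count takes in this pair too.

Where a further pair of the class comes in, what the gap is in the gas phase serves as the estimate in the conductor-like model of toluene, and eight of ten stay within 0.2 kcal/mol of that; a barrier by itself moves by 1.0 kcal/mol in the median, at least twice as far as a gap (0.1 kcal/mol); how true the continuum model is lies outside these numbers.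

Worked on this pair: a move of 0.3 kcal/mol, beyond the allowance of 0.2 kcal/mol; and the order stands: the lower barrier is the hydrogen member's in the gas phase and in the conductor-like model of toluene.

How often such an estimate holds was counted on some computed cases of the class; for further cases it may hold less often.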